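`CC(=O)OC[S@:6]([CH2:9][CH:7]=[CH2:3])=[O:8]>>CC(=O)OC[S:6][O:8][CH2:3][CH:7]=[CH2:9]`

`COC(=O)c1ccc([S@:6]([CH2:9][CH:7]=[CH2:3])=[O:8])cc1>>COC(=O)c1ccc([S:6][O:8][CH2:3][CH:7]=[CH2:9])cc1`

The two reactions drawn here belong to one class: read from left to right, each is a [2,3]-sigmatropic rearrangement of an allylic sulfoxide or selenoxide (the Mislow-Evans type).

The single change between the two structures is the group on S6. In the acetoxymethyl member that group is a methylene carbon carrying an acetate oxygen; in the 4-(methoxycarbonyl)phenyl member it is a benzene ring with a methyl ester at the ring position opposite S6. Either way the group sits directly on S6, an atom that loses a bond in this step, and it stays attached to that sulfur from start to finish.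

Each starting material is a sulfoxide. Besides the varied group, S6 holds the oxygen O8 and an allyl chain that runs from C9 through C7 to the terminal alkene carbon C3. In both members C3-O8 forms and C9-S6 breaks. The atoms S6, O8, C3, C7 and C9 make up a ring of five atoms at the transition state. Along the chain, C3-C7 drops to a single bond and C7-C9 rises to a double bond. S6-O8 drops to a single bond.

Each product has the allyl chain on oxygen, joined through C3, with C9 as the new terminal alkene carbon. Its connected sequence runs from the varied group to S6, to O8, to the allyl chain, with single bonds on both sides of O8.

No structure is optimised anew in the solvent model: the geometries are the gas-phase ones; at 1.0 kcal/mol or less a gap counts as too close to call; the kind of energy and the level stay the same throughout: electronic energy, at B3LYP-D3(BJ)/def2-SVP; the two barriers have the same kind of zero: the reactant at its lowest located minimum.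

In the gas phase the barrier is 13.5 kcal/mol for the acetoxymethyl member and 10.9 kcal/mol for the 4-(methoxycarbonyl)phenyl member: the two lie 2.6 kcal/mol apart, and the 4-(methoxycarbonyl)phenyl member has the lower barrier.

In a conductor-like polarizable continuum model of toluene one finds a barrier of 14.8 kcal/mol for the acetoxymethyl member and of 12.3 kcal/mol for the 4-(methoxycarbonyl)phenyl member, a gap of 2.5 kcal/mol with the 4-(methoxycarbonyl)phenyl member as the lower.

With the change of medium the acetoxymethyl member's barrier moves by +1.3 kcal/mol and the 4-(methoxycarbonyl)phenyl member's by +1.4 kcal/mol; the gap, the 4-(methoxycarbonyl)phenyl member's barrier less the acetoxymethyl member's, goes from -2.6 kcal/mol to -2.5 kcal/mol: a move of 0.1 kcal/mol.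

With 156 pairs of 125 reactions of this class counted, the sizes of the moves have these medians: 1.5 kcal/mol for a barrier, 0.2 kcal/mol for a gap; for eight of ten gaps the move is 0.6 kcal/mol or less; where the gap is called in the gas phase, in 86 pairs, the order holds in the conductor-like model of toluene in 77, turns in none and is too close to call in 9; the count takes in this pair too.

As for a further pair of this class, carry the gap over from the gas phase to the conductor-like model of toluene unchanged and allow 0.6 kcal/mol, which covers eight cases of ten; against a gap's 0.2 kcal/mol, a barrier's own median move is 1.5 kcal/mol: twice as much or more; the 0.6 kcal/mol comes from the spread of the gaps' moves and says nothing of the error of the continuum model.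

Worked on this pair: a move of 0.1 kcal/mol, within the allowance of 0.6 kcal/mol; the pair's order holds: the 4-(methoxycarbonyl)phenyl member has the lower barrier in the gas phase and in the conductor-like model of toluene.

How often such an estimate holds was counted on some computed cases of the class; for further cases it may hold less often.

Outside that comparison, on the same geometries, the more reliable ωB97M-V/def2-TZVP gives gas-phase barriers of 26.1 kcal/mol for the acetoxymethyl member and 23.9 kcal/mol for the 4-(methoxycarbonyl)phenyl member.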